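What does the step `C/C(OC(C)C)=[C:2]1/[CH2:7][C:6](=O)[O:8]1>>CC(OC(C)C)=[C:2]=[O:8].O=[C:6]=[CH2:7]` cost, and what does its saddle point look like?

The forecaster pictured a four-membered lactone ring with an exocyclic enol ether double bond, and it expected two ring bonds to part at once.

The step drawn here, read from left to right, is a [2+2] cycloreversion of a 4-alkylidene beta-lactone to two ketenes.

Read the drawing with me before we go on. The lactone ring of the reactant has four atoms. Going round it from C2, one meets the methylene carbon C7, then the carbonyl carbon C6, then O8, and O8 is bonded back to C2. Outside the ring, C2 carries a double bond to the carbon that bears the methyl group and the isopropoxy group. Two bonds break, C7-C2 and C6-O8. C7-C6 rises to a double bond in the parent ketene. O8-C2 rises to a double bond in the substituted ketene, so the former ring oxygen ends up as the oxygen of that ketene.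

Now follow the reasoning from that drawing. The forecaster argued that a strong carbon-oxygen sigma bond and a carbon-carbon sigma bond would be traded for the pi bonds of two cumulated systems. It judged the concerted path orbitally awkward. It reasoned that the alkoxy group should donate electron density into the emerging ketene and take something off the barrier. The forecaster reasoned that O8 could begin its new double bond to C2 early. It expected C6-O8 to stretch the further of the two, being polar and the easier to heterolyse partially. It expected C7-C2 to lag somewhat. The forecaster assumed an endothermic step and both bonds far from their reactant lengths, so it expected a late transition state.

You asked two things, the shape and the cost. We take the shape next and leave the cost for the end.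

The computed saddle point has a single imaginary frequency of 259i cm-1, and the path has a single stage. For the carbon-carbon ring bond, the optimised structures give a C7-C2 distance of 1.50 Å at the reactant end of the path and a C7-C2 distance of 1.58 Å at the transition state. The forecast of 2.05 Å for C7-C2 was 0.47 Å too long. Turn now to the acyl carbon and the ring oxygen, where the calculation has a C6-O8 distance of 1.39 Å at the reactant end of the path and a C6-O8 distance of 2.43 Å at the transition state. The forecast of 2.20 Å for C6-O8 was 0.23 Å too short.

Lengths alone leave the bonding open, so look at the electrons next. Charges are IAO charges and bond orders are Wiberg bond orders in the IAO basis, at B3LYP-D3(BJ)/def2-SVP. The saddle point has a C7-C2 bond order of 0.80 at the transition state and a C6-O8 bond order of 0.17. The same structure has a C7-C6 bond order of 1.15 and an O8-C2 bond order of 1.39. C7-C2 has made 20% of its change in bond order, and C6-O8 has made 83% of its change in bond order. The two breaking bonds have made 52% of their change in bond order on average. The blind forecast that the transition state would be late does not hold: the saddle point is central.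

Two more details belong to this structure. In the imaginary mode, of the stretching of the two breaking bonds in the imaginary mode, C6-O8 makes up 95%. The ring oxygen shows a charge of -0.34 e on O8 at the reactant end of the path and a charge of -0.57 e on O8 at the transition state.

That leaves the cost you asked about. The level is ωB97M-V/def2-TZVP//B3LYP-D3(BJ)/def2-SVP in the gas phase and the energies are given in electronic energy, unless something else is named; a barrier is counted from the minimum at the reactant end of the path. The lactone and the two ketenes stand apart by a reaction energy of 33.3 kcal/mol in electronic energy between the minima at the two ends of the path at ωB97M-V/def2-TZVP//B3LYP-D3(BJ)/def2-SVP in the gas phase. For the climb itself, with the saddle point and the minima on both sides kept as optimised at B3LYP-D3(BJ)/def2-SVP, the barrier in electronic energy above the minimum at the reactant end of the path in the gas phase comes to 48.0 kcal/mol at B3LYP-D3(BJ)/def2-SVP, 50.1 kcal/mol at B3LYP/6-31G(d), 44.5 kcal/mol at B3LYP-D3(BJ)/def2-TZVP, 51.3 kcal/mol at M06-2X/def2-TZVP and 51.9 kcal/mol at ωB97M-V/def2-TZVP. The blind forecast of 44.0 kcal/mol for the barrier in electronic energy above the minimum at the reactant end of the path at ωB97M-V/def2-TZVP//B3LYP-D3(BJ)/def2-SVP in the gas phase was 7.9 kcal/mol too low.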